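`N#Cc1cccc([N:6]2[CH2:5][C:4]2(C#N)C#N)c1>>N#Cc1cccc([N+:6](=[CH2:5])[C-:4](C#N)C#N)c1`

`N#C[C:4]1(C#N)[CH2:5][N:6]1c1ccccc1Cl>>N#C[C-:4](C#N)[N+:6](c1ccccc1Cl)=[CH2:5]`

As drawn, from left to right, either reaction is a ring opening of an aziridine to an azomethine ylide.

What stays the same in both the 3-cyanophenyl member and the 2-chlorophenyl member is the core: a three-membered ring made of one nitrogen and two carbons. N6 is the ring nitrogen. C5 is the ring methylene carbon, with its two hydrogens. C4 is the remaining ring carbon, and it carries two cyano groups.

The bond work is the same in both reactions. C4-C5 breaks, and the ring opens. No bond forms between atoms that were apart. N6-C5 rises to a double bond. N6-C4 stays in place as drawn, and the two cyano groups stay on C4.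

The one group that is changed is the aryl group on N6. In the 3-cyanophenyl member, it is a benzene ring with a cyano group meta to N6. In the 2-chlorophenyl member, it is a benzene ring with a chlorine ortho to N6. The aryl group is therefore bonded directly to N6, one end of N6-C5, and N6 is the atom next to both ends of C4-C5. The cyano group or chlorine stands on the benzene ring, further out from that attachment.

Each product is an open chain. N6 carries a formal positive charge and stays bonded to its aryl group, C5 is a terminal methylene, and C4 carries a formal negative charge.

The zero of both barriers is the reactant at its lowest located minimum; two barriers that lie 1.0 kcal/mol or less apart count as too close to call; both media are asked on one set of geometries, optimised in the gas phase; the barriers are told in electronic energy, all of them at B3LYP-D3(BJ)/def2-SVP.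

In the gas phase one finds a barrier of 25.2 kcal/mol for the 3-cyanophenyl member and of 26.4 kcal/mol for the 2-chlorophenyl member, a gap of 1.2 kcal/mol with the 3-cyanophenyl member as the lower.

In a conductor-like polarizable continuum model of acetonitrile, the 3-cyanophenyl member has a barrier of 23.0 kcal/mol and the 2-chlorophenyl member one of 25.0 kcal/mol; the 3-cyanophenyl member's is the lower by 2.0 kcal/mol.

Between the gas phase and the conductor-like model of acetonitrile the two barriers move by -2.2 kcal/mol (the 3-cyanophenyl member) and -1.4 kcal/mol (the 2-chlorophenyl member); the gap, the 2-chlorophenyl member's barrier less the 3-cyanophenyl member's, goes from +1.2 kcal/mol to +2.0 kcal/mol: a move of 0.8 kcal/mol.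

Across 90 counted pairs of 50 reactions in this class, a single barrier moves by a median of 2.1 kcal/mol, the gap of a pair by a median of 0.2 kcal/mol, signs left aside; eight of ten gaps keep within 0.4 kcal/mol; 16 of the pairs have a gap that is called in the gas phase: in the conductor-like model of acetonitrile the order is kept in 14 of these, turned round in none and too close to call in 2; this pair is one of those counted.

If a further pair of this class is in question, the gap in the conductor-like model of acetonitrile is estimated as the gap in the gas phase, plus or minus 0.4 kcal/mol in eight cases of ten; the barriers themselves move at least twice as far: 2.1 kcal/mol in the median against 0.2 kcal/mol; the 0.4 kcal/mol comes from the spread of the gaps' moves and holds nothing of the error of the continuum model.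

With 0.8 kcal/mol, the move of this pair's gap lies beyond the 0.4 kcal/mol that eight of ten keep; the pair's order holds: the 3-cyanophenyl member has the lower barrier in the gas phase and in the conductor-like model of acetonitrile.

How often such an estimate holds was counted on some computed cases of the class; for further cases it may hold less often.

On the same geometries the more reliable ωB97M-V/def2-TZVP gives gas-phase barriers of 33.4 kcal/mol for the 3-cyanophenyl member and 34.7 kcal/mol for the 2-chlorophenyl member.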